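Look at what sits on the reacting atoms in `[CH:7]#[N+:1][NH-:5].CC(=O)c1ccc(C[C:3]#[CH:4])cc1>>CC(=O)c1ccc(C[c:3]2[cH:7][n:1][nH:5][cH:4]2)cc1`. In `[CH:7]#[N+:1][NH-:5]`, C7 and N5 each carry one hydrogen and nothing else, with N1 between them. In `[CH:4]#[C:3]Cc1ccc(C(C)=O)cc1`, C4 is the bare alkyne end with its one hydrogen, and C3 carries a methylene group joined to a benzene ring that has an acetyl group in the para position. Two bonds form, C7-C3 and N5-C4, and they close a five-membered ring that keeps the methylene group on C3. The acetyl group looks the same on both sides of the arrow.

The step drawn here, read from left to right, is a 1,3-dipolar cycloaddition of a nitrile imine to an alkyne.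

At the saddle point the reacting atoms form a ring of five atoms. That structure and the minima on both sides were optimised at B3LYP-D3(BJ)/def2-SVP in gas phase, and every other level here is a single point on those geometries. How high is the barrier for this pair? What number does each of the other levels give for the same saddle point?

Unless something else is named, an energy here is an electronic energy at B3LYP-D3(BJ)/def2-SVP in the gas phase and a barrier is counted from the complex of the two partners. The calculation gives a barrier of 14.0 kcal/mol at B3LYP-D3(BJ)/def2-SVP in the gas phase, in electronic energy, above the complex of the two partners. Now take one functional after the other, each with its two basis sets. The first single point comes to a barrier of 15.4 kcal/mol at M06-2X/6-311+G(d,p)//B3LYP-D3(BJ)/def2-SVP in the gas phase, in electronic energy, above the complex of the two partners. The second has a barrier of 16.3 kcal/mol at M06-2X/def2-TZVP//B3LYP-D3(BJ)/def2-SVP in the gas phase, in electronic energy, above the complex of the two partners. The third has a barrier of 16.4 kcal/mol at ωB97X-D/6-311+G(d,p)//B3LYP-D3(BJ)/def2-SVP in the gas phase, in electronic energy, above the complex of the two partners. The fourth has a barrier of 17.3 kcal/mol at ωB97X-D/def2-TZVP//B3LYP-D3(BJ)/def2-SVP in the gas phase, in electronic energy, above the complex of the two partners.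

What about the whole step, from the complex to the finished ring? Here the starting figure is a reaction energy of -101.6 kcal/mol at B3LYP-D3(BJ)/def2-SVP in the gas phase, in electronic energy, between the minima at the two ends of the path. The first single point gives a reaction energy of -102.3 kcal/mol at M06-2X/6-311+G(d,p)//B3LYP-D3(BJ)/def2-SVP in the gas phase, in electronic energy, between the minima at the two ends of the path. The second gives a reaction energy of -101.2 kcal/mol at M06-2X/def2-TZVP//B3LYP-D3(BJ)/def2-SVP in the gas phase, in electronic energy, between the minima at the two ends of the path. The third gives a reaction energy of -104.6 kcal/mol at ωB97X-D/6-311+G(d,p)//B3LYP-D3(BJ)/def2-SVP in the gas phase, in electronic energy, between the minima at the two ends of the path. The fourth gives a reaction energy of -103.9 kcal/mol at ωB97X-D/def2-TZVP//B3LYP-D3(BJ)/def2-SVP in the gas phase, in electronic energy, between the minima at the two ends of the path.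

How far does each single point stand from the barrier at the level of the geometry? Take them in the same order. For the first, in electronic energy in the gas phase, the change from B3LYP-D3(BJ)/def2-SVP to M06-2X/6-311+G(d,p)//B3LYP-D3(BJ)/def2-SVP raises the barrier, counted from the complex of the two partners, by 1.4 kcal/mol. For the second, in electronic energy in the gas phase, the change from B3LYP-D3(BJ)/def2-SVP to M06-2X/def2-TZVP//B3LYP-D3(BJ)/def2-SVP raises the barrier, counted from the complex of the two partners, by 2.3 kcal/mol. For the third, in electronic energy in the gas phase, the change from B3LYP-D3(BJ)/def2-SVP to ωB97X-D/6-311+G(d,p)//B3LYP-D3(BJ)/def2-SVP raises the barrier, counted from the complex of the two partners, by 2.4 kcal/mol. For the fourth, in electronic energy in the gas phase, the change from B3LYP-D3(BJ)/def2-SVP to ωB97X-D/def2-TZVP//B3LYP-D3(BJ)/def2-SVP raises the barrier, counted from the complex of the two partners, by 3.3 kcal/mol.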